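`C[C:3](C)=[CH2:7].CN(N)[CH:6](C)[NH2:2]`

Two methyl groups flank C3 of the alkene, and a methyl group and a hydrazine nitrogen flank C6 of its partner, in the reaction `C[C:3](C)=[CH2:7].CN(N)[CH:6](C)[NH2:2]>>[H]/[N:2]=[C:6](\C)N(C)N.C[CH:3](C)[CH3:7]`. The bonds that change in this step: two carbon-hydrogen bonds form, a carbon-hydrogen bond breaks, a hydrogen-nitrogen bond breaks, a carbon-nitrogen single bond becomes a double bond and a carbon-carbon double bond becomes a single bond; the members of its class, steps that start from two molecules, drawn from a public data set and recomputed here, share this pattern. Of a structure only the changing bonds, and which of them have an atom in common, decide on membership; 10 non-hydrogen atoms is the largest member's size. The alkene `[CH2:7]=[C:3](C)C` has its double bond between C3 and C7, and C7 is a methylene end bearing two hydrogens. Its partner `C[CH:6]([NH2:2])N(C)N` is a saturated molecule in which C6 is bound to one hydrogen, H6, to the amino nitrogen N2 and to the substituted nitrogen of the hydrazine unit, which itself carries a methyl group and a terminal amino group. N2 bears two hydrogens, one of them H2. The two hydrogens that transfer sit on neighbouring atoms. H6 passes from C6 to C3: H6-C6 breaks and C3-H6 forms. H2 passes from N2 to C7: H2-N2 breaks and C7-H2 forms. C3-C7 drops to a single bond, and C6-N2 rises to a double bond. At the saddle point the reacting atoms form a ring of six atoms, running C3, H6, C6, N2, H2, C7 and back to C3. In the product `[H]/[N:2]=[C:6](\C)N(C)N`, the new double bond joins C6 to N2, and N2 carries one hydrogen; in `C[CH:3](C)[CH3:7]`, C3 bears the former H6 and C7 is a methyl group that includes H2. Counted from the separated molecules: electronic energies, gas phase, geometries from B3LYP-D3(BJ)/def2-SVP throughout. The barrier of this step: 40.0 kcal/mol at B3LYP/def2-SVP; 31.9 kcal/mol at B3LYP-D3(BJ)/def2-SVP; the move, -8.1 kcal/mol. Of its class 62 steps are computed alike: for them that move has a median of -5.6 kcal/mol, and eight of ten lie between -6.9 kcal/mol and -4.6 kcal/mol: this step lies under the lower end of that span. The rule to carry over to a next step of this class computed alike: barrier at B3LYP/def2-SVP plus the class's median gives the barrier at B3LYP-D3(BJ)/def2-SVP, within 1.3 kcal/mol for eight of ten or more of the steps counted. For this step the sum of 40.0 kcal/mol and the median is 34.4 kcal/mol; the barrier at B3LYP-D3(BJ)/def2-SVP is 31.9 kcal/mol, 2.5 kcal/mol away, outside the allowance; without the median the distance is 8.1 kcal/mol. The 62 steps counted include this step.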